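`[CH:5]#[N+:3][NH-:7].Brc1ccc([C:8]#[CH:2])cc1`

Five atoms make the ring in which the bonds change: C5, N3, N7, C2 and C8. I write the step down: `[CH:5]#[N+:3][NH-:7].Brc1ccc([C:8]#[CH:2])cc1>>Brc1ccc(-[c:8]2[cH:5][n:3][nH:7][cH:2]2)cc1`. As drawn, from left to right, this step is a 1,3-dipolar cycloaddition of a nitrile imine to an alkyne.

Now I read the partners. C5 carries one hydrogen and a triple bond to N3. N3 bears the plus charge and is bonded to N7. N7 bears the minus charge and one hydrogen. In the other partner, C8 carries the bromine-bearing benzene ring and a triple bond to C2, and C2 carries one hydrogen. Two bonds must form: C5-C8 and N7-C2. C5 joins C8 and N7 joins C2, so a ring of five atoms closes. C5-N3, N3-N7 and C8-C2 remain as edges of that ring.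

So much for the drawing. How high is the barrier? From which starting point do I count it? Does the number move when the level moves? I fix the convention now: energies are given in electronic energy at ωB97M-V/def2-TZVP//B3LYP-D3(BJ)/def2-SVP in the gas phase and a barrier is counted from the separated molecules, unless something else is named.

I take the saddle point and the separated molecules. The calculation gives a barrier of 9.6 kcal/mol at ωB97M-V/def2-TZVP//B3LYP-D3(BJ)/def2-SVP in the gas phase, in electronic energy, above the separated molecules.

The two partners also form a complex at the reactant end of the path. That minimum is a starting point of its own. From there I get a barrier of 12.8 kcal/mol at ωB97M-V/def2-TZVP//B3LYP-D3(BJ)/def2-SVP in the gas phase, in electronic energy, above the complex of the two partners.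

How far apart do the two starting points lie? Counted from the complex of the two partners the barrier in electronic energy at B3LYP-D3(BJ)/def2-SVP in the gas phase is 4.3 kcal/mol higher than counted from the separated molecules. Keep basis-set superposition in mind: with a double-zeta basis, partners that sit close use each other's basis functions, so the complex and the saddle point both come out a few kcal/mol too low relative to the separated molecules.

Next I keep the geometries and change the level. On the geometries optimised at B3LYP-D3(BJ)/def2-SVP, the saddle point's and those of the minima on both sides, the barrier in electronic energy above the separated molecules in the gas phase comes to 7.0 kcal/mol at B3LYP-D3(BJ)/def2-SVP, 10.8 kcal/mol at B3LYP/6-31G(d), 9.1 kcal/mol at B3LYP-D3(BJ)/def2-TZVP, 7.9 kcal/mol at M06-2X/6-31G(d) and 9.6 kcal/mol at ωB97M-V/def2-TZVP.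

I go through the shifts one at a time, each against the level of the geometry. From B3LYP-D3(BJ)/def2-SVP to B3LYP/6-31G(d)//B3LYP-D3(BJ)/def2-SVP the barrier, counted from the separated molecules, rises by 3.8 kcal/mol; both barriers are in electronic energy in the gas phase. Now the next one. From B3LYP-D3(BJ)/def2-SVP to B3LYP-D3(BJ)/def2-TZVP//B3LYP-D3(BJ)/def2-SVP the barrier, counted from the separated molecules, rises by 2.1 kcal/mol; both barriers are in electronic energy in the gas phase. One shift remains. From B3LYP-D3(BJ)/def2-SVP to M06-2X/6-31G(d)//B3LYP-D3(BJ)/def2-SVP the barrier, counted from the separated molecules, moves by 0.9 kcal/mol: the two values count as about the same; both barriers are in electronic energy in the gas phase.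

Where does the step lead? It leads to the closed ring, `Brc1ccc(-[c:8]2[cH:5][n:3][nH:7][cH:2]2)cc1`, with the benzene ring on C8 and the hydrogen still on N7.

I find a -105.0 kcal/mol reaction energy at B3LYP-D3(BJ)/def2-SVP in the gas phase, in electronic energy, between the minima at the two ends of the path.

The path ends with a -107.3 kcal/mol reaction energy at ωB97M-V/def2-TZVP//B3LYP-D3(BJ)/def2-SVP in the gas phase, in electronic energy, between the minima at the two ends of the path.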